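Which bonds change when this diazo compound meets this imine, and what does the barrier of the step come to?

The ring of atoms in which the bonds change belongs to the saddle point of this reaction, `[CH2:3]=[N+:1]=[N-:4].C/[CH:5]=[N:2]/c1ccc([N+](=O)[O-])cc1>>C[C@H:5]1[CH2:3][N:1]=[N:4][N:2]1c1ccc([N+](=O)[O-])cc1`, and it holds five atoms: C3, N1, N4, N2 and C5. As drawn, from left to right, this step is a 1,3-dipolar cycloaddition of a diazo compound to an imine.

Take the two molecules in turn, beginning with the diazo compound `[CH2:3]=[N+:1]=[N-:4]`. It is a chain of three heavy atoms. C3 is a methylene end with two hydrogens, joined by a double bond to the central nitrogen N1. N1 carries a formal positive charge and is joined by a second double bond to the terminal nitrogen N4, which carries a formal negative charge.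

The imine `C/[CH:5]=[N:2]/c1ccc([N+](=O)[O-])cc1` brings one reacting double bond, the one between C5 and N2. C5 bears a hydrogen and a methyl group. N2 bears a benzene ring, and that ring carries a nitro group at the para position. The benzene ring and the nitro group stand outside the reacting atoms and stay as drawn in the product.

Two bonds form between the two molecules. C3-C5 forms, joining the carbon of the diazo compound to the carbon of the imine. N4-N2 forms, joining the terminal nitrogen to the imine nitrogen. C3-N1 drops to a single bond, and C5-N2 drops to a single bond. N1-N4 is drawn as a double bond on both sides of the arrow.

The product `C[C@H:5]1[CH2:3][N:1]=[N:4][N:2]1c1ccc([N+](=O)[O-])cc1` holds one new ring, closed by C3-C5 and N4-N2. C5 now bears C3 beside its methyl group and hydrogen, and it is drawn as a stereocentre. N2 bears N4 beside C5 and the benzene ring, and the formal charges on N1 and N4 are gone.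

B3LYP-D3(BJ)/def2-SVP, gas phase, for energies, geometries and harmonic frequencies alike; in this class two molecules meet at the saddle point, and both barriers count from the separated molecules.

The energy that vibrations keep at absolute zero, the zero-point energy, differs between starting point and saddle point: that difference is added.

In electronic energy 12.2 kcal/mol, with zero-point energy 14.4 kcal/mol: this reaction's correction comes to +2.2 kcal/mol.

Over 54 counted reactions of the class: a median of +1.7 kcal/mol, +1.2 kcal/mol to +2.1 kcal/mol for four in five.

What to try on a further reaction of the class: add 1.7 kcal/mol, allow a margin of 0.5 kcal/mol; at least four cases in five stayed inside that.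

For this reaction the sum is 13.9 kcal/mol, the computed barrier 14.4 kcal/mol: a gap of 0.5 kcal/mol, inside the margin.

How often such an estimate holds was counted on some computed cases of the class; for further cases it may hold less often.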